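On seeing `[SH-:2].COc1ccc(C[S@@+:8](C)[CH3:4])cc1>>[SH:2][CH3:4].COc1ccc(C[S:8]C)cc1` the forecaster thought at once of two opposite charges attracting each other. Before you follow that thought, read the drawing with me. What stands on the left? S2 carries a negative charge and one hydrogen. S8 carries a positive charge and three carbons: the methyl carbon C4, a second methyl carbon and a benzylic carbon. That benzylic carbon stands on a six-membered ring, with a methoxy group across the ring from it. What has to change? S2-C4 forms and C4-S8 breaks, and S8 ends up neutral with two carbons on it.

The step drawn here, read from left to right, is a bimolecular nucleophilic substitution at an onium salt by an anion. Partner A is `[SH-:2]`, which bears S2, and partner B is `COc1ccc(C[S+:8](C)[CH3:4])cc1`, which bears C4 and S8.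

Now put yourself where the forecaster stood, with the structures alone. The forecaster pictured partner A coming in at C4 on the side opposite S8. How easy should that be? The forecaster reasoned that the step should be easy because the two charges would attract and cancel along the path. It thought a methyl carbon would be open to attack. It expected S8 to be an excellent leaving group because it would depart neutral. It judged partner A to be a soft nucleophile that should suit the soft carbon C4. What would stand against all this? The forecaster argued that the entropy cost of bringing two molecules together would keep a barrier in place. It also thought that the partial desolvation of partner A would work the same way. It guessed one value for the barrier in free energy.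

And the look of the transition state? The forecaster reasoned that a strongly exergonic step should have an early transition state. The forecaster pictured S2-C4 still long at that point. It expected C4-S8 to be stretched only slightly from its normal length. It guessed one length for each of the two bonds.

Now turn to the calculation, and begin at the saddle point. The optimised structure carries a single imaginary frequency of 499i cm-1. The path runs in one stage. Within that imaginary mode, S2-C4 makes up 49% of the stretching of the two forming and breaking bonds in the imaginary mode, and C4-S8 makes up 51% of the stretching of the two forming and breaking bonds in the imaginary mode.

Take the breaking bond next. You start from a C4-S8 distance of 1.81 Å at the reactant end of the path. The transition state then has a C4-S8 distance of 2.29 Å at the transition state. The forecast of 2.25 Å for C4-S8 turned out 0.04 Å too short, which counts as a hit.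

What about the forming bond? The path ends with an S2-C4 distance of 1.83 Å at the product end of the path. Back at the transition state, you read an S2-C4 distance of 2.54 Å at the transition state. The forecast of 2.55 Å for S2-C4 turned out 0.01 Å too long, which counts as a hit.

Lengths leave one question open: how far have the bonds come? By bond order is meant the Wiberg bond order in the IAO basis, by charge the IAO charge, at B3LYP-D3(BJ)/ma-def2-SVP (with p functions on hydrogen). The transition state has a bond order of 0.43 for S2-C4 at the transition state and a bond order of 0.51 for C4-S8. Measured against the two ends of the path, S2-C4 has made 42% of its change in bond order, and C4-S8 has made 49% of its change in bond order. On average the two forming and breaking bonds stand at 45% of their change in bond order. The blind forecast that the transition state would be early does not hold: this is a central transition state.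

Turn now to the frontier orbitals. Partner A brings the HOMO of partner A at -5.4 eV at B3LYP-D3(BJ)/ma-def2-SVP (with p functions on hydrogen), and partner B brings the LUMO of partner B at -1.2 eV at B3LYP-D3(BJ)/ma-def2-SVP (with p functions on hydrogen). Which pairing has the narrower gap? The gap from the HOMO of partner B to the LUMO of partner A at B3LYP-D3(BJ)/ma-def2-SVP (with p functions on hydrogen), 7.2 eV, is larger than the gap from the HOMO of partner A to the LUMO of partner B at B3LYP-D3(BJ)/ma-def2-SVP (with p functions on hydrogen), 4.3 eV.

Energies come last, and you need their convention first. What follows is free energy (low modes after Grimme, 1 M) at PBE0-D3(BJ)/def2-TZVP on geometries from B3LYP-D3(BJ)/ma-def2-SVP (with p functions on hydrogen) in a conductor-like polarizable continuum model of acetonitrile, with each barrier counted from the separated molecules, wherever nothing else is named; the geometries were optimised in that medium too. Start with the two ends of the reaction. Between them lies a reaction energy of -23.0 kcal/mol in free energy (low modes after Grimme, 1 M) between the separate, relaxed molecules of the two sides at PBE0-D3(BJ)/def2-TZVP//B3LYP-D3(BJ)/ma-def2-SVP (with p functions on hydrogen) in a conductor-like polarizable continuum model of acetonitrile.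

What does it cost to bring the two partners into their saddle-point shapes, and what comes back from their contact? The 0.0 kcal/mol of electronic energy to distort partner A, the 24.6 kcal/mol of electronic energy to distort partner B and the electronic interaction energy of -11.2 kcal/mol between them add up to the barrier of 13.4 kcal/mol in electronic energy above the separated molecules at B3LYP-D3(BJ)/ma-def2-SVP (with p functions on hydrogen) in a conductor-like polarizable continuum model of acetonitrile.

So how high is the barrier in free energy? One set of structures, the saddle point and the minima on both sides as optimised at B3LYP-D3(BJ)/ma-def2-SVP (with p functions on hydrogen), gives a barrier in free energy (low modes after Grimme, 1 M) above the separated molecules in a conductor-like polarizable continuum model of acetonitrile of 19.0 kcal/mol at B3LYP-D3(BJ)/ma-def2-SVP (with p functions on hydrogen), 17.5 kcal/mol at B3LYP-D3(BJ)/def2-TZVP, 22.7 kcal/mol at ωB97M-V/def2-TZVP, 24.3 kcal/mol at ωB97X-D/def2-TZVP and 19.9 kcal/mol at PBE0-D3(BJ)/def2-TZVP. The blind forecast of 11.0 kcal/mol for the barrier in free energy (low modes after Grimme, 1 M) above the separated molecules at PBE0-D3(BJ)/def2-TZVP//B3LYP-D3(BJ)/ma-def2-SVP (with p functions on hydrogen) in a conductor-like polarizable continuum model of acetonitrile turned out 8.9 kcal/mol too low.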